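In `COC(=O)[C:6]1=[CH:4][C@H:8]2C[C@@H](c3ncco3)[C@@H:3]1[O:9][C:5]2=O>>COC(=O)[C:6]1=[CH:3][C@H](c2ncco2)C[CH:8]=[CH:4]1.O=[C:5]=[O:9]` no atoms that start apart become bonded, and the bonds that break are C8-C5 and C3-O9. The reactant is built on a six-membered carbon ring with one carbon-carbon double bond. Going round it, C6 is doubly bonded to C4, C4 is joined to C8, C8 to a methylene carbon, that carbon to a ring carbon bearing one hydrogen and an oxazole substituent, and that carbon to C3, itself bonded to C6. A further link joins C8 and C3 across the ring: C8 carries the carbonyl carbon C5, C5 is singly bonded to the oxygen O9, and O9 is attached to C3. The methyl ester group sits on C6, and C4, C8 and C3 carry one hydrogen each. The oxazole ring is attached through the carbon between its nitrogen and its oxygen, and the carbon bearing it is a direct neighbour of C3. C5 and O9 leave as carbon dioxide, in which O9-C5 rises to a double bond. In the carbon ring, C8-C4 rises to a double bond, C6-C3 rises to a double bond, and C4-C6 drops to a single bond. C8 and C3 are now alkene carbons, and the ring holds a conjugated diene. As drawn, this reaction is a retro-Diels-Alder loss of carbon dioxide from the bicyclic adduct of a 2-pyrone and an alkene; a card (the numbers of one class's reactions, counted together) of that class is counted over 57 such reactions that we have computed ourselves; all of them start from the adduct of 2-pyrone, methyl 2-pyrone-3-carboxylate or methyl 2-pyrone-5-carboxylate, and a monosubstituted alkene. All energies here are electronic, at ωB97M-V/def2-TZVP//B3LYP-D3(BJ)/def2-SVP in the gas phase, and a barrier is measured from the minimum at the reactant end of the path. The barriers on the card centre on a median of 38.5 kcal/mol and, for eight of ten, stay between 35.9 kcal/mol and 39.8 kcal/mol. With each member left out in turn, the median of the others misses its barrier by 1.1 kcal/mol on the mean and comes within two kcal/mol for 81% of them. For this reaction the estimate, the median of the other members, is 38.4 kcal/mol. Computed for this reaction itself, the barrier is 40.7 kcal/mol. That lies over the upper end of the span of the card's middle eight tenths. By 2.3 kcal/mol the estimate is too low: a miss larger than the card's mean error, 1.1 kcal/mol. At the saddle point, C8-C5 spans 1.79 Å to 1.84 Å over the card's middle eight tenths, is estimated at 1.83 Å and calculated at 1.83 Å; C3-O9 spans 2.12 Å to 2.19 Å over the card's middle eight tenths, is estimated at 2.14 Å and calculated at 2.14 Å.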